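`CC(=O)/[CH:1]=[CH:5]/[CH:7]=[CH2:8].Fc1cccc([CH:2]=[O:4])c1`

The question is what the group on C1 of a diene does to the barrier and the transition state when that diene adds to an aromatic aldehyde. The acetyl member is drawn as `CC(=O)/[CH:1]=[CH:5]/[CH:7]=[CH2:8].Fc1cccc([CH:2]=[O:4])c1>>CC(=O)[C@@H:1]1[CH:5]=[CH:7][CH2:8][C@H:2](c2cccc(F)c2)[O:4]1`. The methylthio member, `CS/[CH:1]=[CH:5]/[CH:7]=[CH2:8].Fc1cccc([CH:2]=[O:4])c1>>CS[C@@H:1]1[CH:5]=[CH:7][CH2:8][C@H:2](c2cccc(F)c2)[O:4]1`, carries a methylthio group in the place of the acetyl group, and the aldehyde `[O:4]=[CH:2]c1cccc(F)c1` and the rest of the diene stay unchanged. Both groups sit directly on C1, an atom that gains a bond. C1-O4 forms at this end of the diene and C8-C2 forms at the other end, with C2 bearing the fluorinated aryl ring. C2-O4, C5-C1 and C8-C7 each drop to a single bond, while C7-C5 rises to a double bond. The product of the acetyl member, `CC(=O)[C@@H]1C=CC[C@H](c2cccc(F)c2)O1`, has a ring of six atoms.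

What does the change on C1 do to the barrier? For the energies, unless something else is named, barriers are counted from the separated molecules and given in electronic energy, in the gas phase, at ωB97M-V/def2-TZVP//B3LYP-D3(BJ)/def2-SVP. Turning to the two groups, from the methylthio member to the acetyl member the barrier in electronic energy above the separated molecules at ωB97M-V/def2-TZVP//B3LYP-D3(BJ)/def2-SVP in the gas phase goes up by 5.2 kcal/mol, from 19.6 kcal/mol to 24.8 kcal/mol. A second pair of barriers stands beside these: the barrier in electronic energy above the separated molecules at B3LYP-D3(BJ)/def2-SVP in the gas phase for the acetyl member, 20.2 kcal/mol, is higher than that for the methylthio member, 15.1 kcal/mol.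

What do the two transition states look like? The one of the acetyl member is endo and s-cis, and the one of the methylthio member is endo. For the bonds and charges at these points, the charges are IAO charges and the bond orders are of Wiberg's kind, in the IAO basis, at B3LYP-D3(BJ)/def2-SVP. The group sits on C1. The bond to ask about next is C1-O4: how long is it in each member? C1-O4 at the transition state of the acetyl member, 2.01 Å, is shorter than that bond at the transition state of the methylthio member, 2.15 Å. Then comes C8-C2, at the other end of the diene. C8-C2 at the transition state of the methylthio member, 1.93 Å, is shorter than that bond at the transition state of the acetyl member, 2.00 Å. Within the methylthio member, at the transition state of the methylthio member, C1-O4 is less advanced than C8-C2. Along the path, the transition state is central in both members.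

What charge sits on the atoms of the reacting bonds? On C1 itself, the charge on C1 at the transition state of the methylthio member, -0.13 e, is more negative than that at the transition state of the acetyl member, -0.05 e. The partner of C1 is O4, and the charge on O4 at the transition state of the methylthio member, -0.51 e, is more negative than that at the transition state of the acetyl member, -0.45 e. At the other end of the ring closure, the two members are about the same in the charge on C8 and the charge on C2, all at the transition state. At the end of the step, the reaction energy in electronic energy between the separate, relaxed molecules of the two sides at ωB97M-V/def2-TZVP//B3LYP-D3(BJ)/def2-SVP in the gas phase for the acetyl member, -23.4 kcal/mol, is higher than that for the methylthio member, -25.0 kcal/mol.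

Does the C8-C2 distance at the transition state go along with the barrier here?

In this pair the lower barrier in electronic energy above the separated molecules at ωB97M-V/def2-TZVP//B3LYP-D3(BJ)/def2-SVP in the gas phase goes with the shorter C8-C2 distance at the transition state.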